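`FC(F)(F)[CH2:7]/[CH:6]=[CH:5]\[CH:9]=[CH2:1]>>FC(F)(F)/[CH:7]=[CH:6]/[CH:5]=[CH:9]\[CH3:1]`

`c1ccc([CH2:7]/[CH:6]=[CH:5]\[CH:9]=[CH2:1])cc1>>c1ccc(/[CH:7]=[CH:6]/[CH:5]=[CH:9]\[CH3:1])cc1`

One class holds both reactions shown: taken from left to right as drawn, either one is a [1,5]-sigmatropic hydrogen shift.

Both reactions have the same chain of five carbon atoms on each side, running C7, C6, C5, C9, C1, and in both the atom that changes its partner is the hydrogen H7. The left-hand side of each reaction is an open-chain diene: C6 and C5 are joined by a double bond, as are C9 and C1, with C1 a terminal methylene end, and C7 is a saturated carbon bearing H7, a second hydrogen and the varied group. The right-hand side is again an open-chain diene, now with a terminal methyl carbon, C1, that bears H7. H7-C1 is a new bond on the right-hand side, and H7-C7 is lost. C7-C6 rises to a double bond, as does C5-C9; C6-C5 drops to a single bond, as does C9-C1. The one group that is changed is the substituent on C7: the trifluoromethyl group in the trifluoromethyl member, the phenyl group in the phenyl member. On both sides this group sits directly on C7, an atom whose bonds change, at the opposite end of the chain from C1.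

Neither the kind of energy nor the medium changes: each number is an electronic reaction energy in the gas phase; either member's reaction energy is a difference between the reactant and the product, each at its lowest located minimum: right-hand side less left-hand side; lower means more negative or less positive, and a lower member is named only where the two differ by more than 1.0 kcal/mol; structures are not part of the comparison: reactants and products are those optimised at B3LYP-D3(BJ)/def2-SVP for both levels.

The reaction energies at M06-2X/def2-TZVP are -0.2 kcal/mol (the trifluoromethyl member) and -5.6 kcal/mol (the phenyl member); the two differ by 5.4 kcal/mol, with the phenyl member the lower.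

The trifluoromethyl member's reaction energy at ωB97M-V/def2-TZVP amounts to -0.3 kcal/mol, the phenyl member's to -4.7 kcal/mol; the two differ by 4.4 kcal/mol, with the phenyl member the lower.

On paper, the phenyl member's reaction forwards and the trifluoromethyl member's backwards add up to an exchange, whose energy is the phenyl member's reaction energy less the trifluoromethyl member's.

On going from M06-2X/def2-TZVP to ωB97M-V/def2-TZVP the reaction energy of the trifluoromethyl member shifts by -0.1 kcal/mol, the one of the phenyl member by +0.9 kcal/mol; the difference between the two changes by 1.0 kcal/mol, from -5.4 kcal/mol to -4.4 kcal/mol.

For this class the count runs over 146 pairs, which draw on 105 reactions: one reaction energy shifts by 0.6 kcal/mol and a pair's difference by 0.2 kcal/mol (median sizes); in eight pairs out of ten the difference changes by 0.6 kcal/mol at most; ranking is possible at M06-2X/def2-TZVP for 65 pairs: at ωB97M-V/def2-TZVP the ranking comes out the same in 63, opposite in none, too close to call in 2; that count includes this pair.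

Looking ahead to the next pair of this class, carry the difference at M06-2X/def2-TZVP over unchanged; eight times out of ten the difference at ωB97M-V/def2-TZVP lies within 0.6 kcal/mol of that; of the 65 ranked pairs the ranking survives in 63; for a single reaction energy the median shift is 0.6 kcal/mol, two times the difference's 0.2 kcal/mol or more; the accuracy of either level is not what these counts test.

This pair's own difference changes by 1.0 kcal/mol between the two settings, outside the rule's 0.6 kcal/mol; and the phenyl member keeps the lower reaction energy from M06-2X/def2-TZVP to ωB97M-V/def2-TZVP.

How often such an estimate holds was counted on some computed cases of the class; for further cases it may hold less often.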